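Start at the reactant end of the path, before any bond has started to change, with the two molecules as drawn: `[BH3-:8][NH3+:3].C[C@H](c1cc(F)cc(F)c1)[CH:4]=[O:6]>>[BH2:8][NH2:3].C[C@H](c1cc(F)cc(F)c1)[CH2:4][OH:6]`. The step drawn here, read from left to right, is a transfer of two hydrogens from an amine borane to a carbonyl group. On the left stand the amine borane `[BH3-][NH3+]` and the aldehyde `C[C@@H](C=O)c1cc(F)cc(F)c1`.

In the amine borane, boron B8 and nitrogen N3 are joined by one bond, and the drawing puts a negative formal charge on B8 and a positive formal charge on N3. Each of these two atoms carries three hydrogens and has no other neighbour. Two of those six hydrogens take part: H8 on boron and H3 on nitrogen. The other four stay where they are, two on B8 and two on N3.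

In the aldehyde, the reacting atoms are C4 and O6, joined by a double bond. O6 has no other neighbour. C4 carries one hydrogen and one carbon. That carbon is the stereocentre of the molecule, and it bears a methyl group, a hydrogen and a six-membered benzene ring. The ring has two fluorines, each meta to the point of attachment. None of the bonds at the stereocentre changes in this step, and the ring and its fluorines stand unchanged on the right-hand side.

Now the bookkeeping. Two bonds form and two break. On the boron side, B8-H8 breaks and H8-C4 forms, which moves that hydrogen from boron to carbon. On the nitrogen side, H3-N3 breaks and H3-O6 forms, which moves that hydrogen from nitrogen to oxygen. C4-O6 drops to a single bond.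

The right-hand side holds two molecules. One is the primary alcohol `C[C@@H]([CH2:4][OH:6])c1cc(F)cc(F)c1`, in which C4 carries two hydrogens and the stereocentre carbon, and O6 carries the former H3. The other is `[BH2:8][NH2:3]`, in which B8 and N3 each carry two hydrogens and neither atom is drawn with a formal charge. B8 and N3 remain joined to each other, with one line between them in the drawing on both sides.

At B3LYP-D3(BJ)/def2-SVP in the gas phase: electronic energies, counted from the complex of the two partners; a bond's progress is the share made of its change in Wiberg bond order between the path's two ends. The barrier comes to 8.1 kcal/mol, the reaction energy to -19.3 kcal/mol. At the saddle point H3-O6 measures 1.40 Å (bond order 0.27), H8-C4 measures 1.39 Å (bond order 0.42), H3-N3 measures 1.13 Å (bond order 0.62) and B8-H8 measures 1.37 Å (bond order 0.51). On the mean the four forming and breaking bonds have come 37% of their way at the saddle point; the 148 steps of its class computed alike show a median of 38%, eight of ten between 34% and 40%: this step lies inside that span. These steps split at their median reaction energy, -16.1 kcal/mol: the more downhill half has its saddle points at a median of 37%, the other half at 39%: in this class the bonds have come less far at the saddle points of the more downhill steps; this step is of the more downhill half. Three classes, computed alike and ordered by their median reaction energies, each with that median and, behind it, the median of how far the bonds have come at its saddle points: a Diels-Alder reaction, 3,859 steps: -34.9 kcal/mol, 35%; this step's class, 148 steps: -16.1 kcal/mol, 38%; a four-electron ring opening of a 1-azetine, 329 steps: -6.0 kcal/mol, 47%. Within 4 points of the median of this step's class: there lie eight of ten or more of its steps, and so much a next step of the class has to allow for; less far the more downhill that next step is.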